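Take the bonds in `[CH:7]#[N+:6][S-:8].O=C(C1CC1)[CH:1]=[CH2:5]>>O=C(C1CC1)[C@@H:1]1[S:8][N:6]=[CH:7][CH2:5]1`: which have to be made, and which broken? C7-C5 and S8-C1 are the two new bonds on the right-hand side.

As drawn, from left to right, this step is a 1,3-dipolar cycloaddition of a nitrile sulfide to an alkene.

What are you looking at on the left? `[CH:7]#[N+:6][S-:8]` is a chain of three heavy atoms: C7, bearing one hydrogen, is triple-bonded to N6, which carries a formal positive charge, and N6 is bonded to S8, which carries a formal negative charge. Its partner `[CH2:5]=[CH:1]C(=O)C1CC1` has the double bond C5-C1. C5 is a methylene end, and C1 bears one hydrogen and a carbonyl group whose carbon also holds a cyclopropyl ring.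

And on the right? `O=C(C1CC1)[C@H:1]1[CH2:5][CH:7]=[N:6][S:8]1` is a single molecule with no formal charges and a five-membered ring of C1, S8, N6, C7 and C5. Is any bond gone outright? None is: C7-N6, triple on the left, stands as a double bond in the ring, and C5-C1 drops to a single bond. C1 now has four different neighbours, S8, C5, its hydrogen and the carbonyl carbon, and the drawing gives it one definite configuration.

A reaction energy is the difference between the separate, relaxed molecules of the two sides; one set of geometries, optimised at B3LYP-D3(BJ)/def2-SVP, serves both levels; the comparison is of electronic energies in the gas phase. For this step the calculation gives a reaction energy of -47.5 kcal/mol at B3LYP-D3(BJ)/def2-SVP and of -54.6 kcal/mol at ωB97M-V/def2-TZVP; the shift is -7.1 kcal/mol. For this class (792 counted steps), shifts run from -9.4 kcal/mol to -6.3 kcal/mol in eight cases of ten, with a median of -7.6 kcal/mol; this step is among those counted and lies inside that span. For a further step in this class, the class's rule gives its reaction energy at ωB97M-V/def2-TZVP as the one at B3LYP-D3(BJ)/def2-SVP less 7.6 kcal/mol, usually to within 1.8 kcal/mol, that span's farthest reach from its median; the margin is on the shift between the two levels alone, not on how accurate either level is. On this step: -47.5 kcal/mol less 7.6 kcal/mol gives -55.1 kcal/mol; the calculation at ωB97M-V/def2-TZVP has -54.6 kcal/mol, 0.5 kcal/mol away, inside the margin.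

How often such an estimate holds was counted on some computed cases of the class; for further cases it may hold less often.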